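Take the reaction on the board today: `C1COC([C:6](/[CH:4]=[CH:11]\[CH:2]=[CH2:5])=[CH:7]/[CH:10]=[CH2:8])O1>>C1COC([C:6]2=[CH:4]/[CH:11]=[CH:2]\[CH2:5][CH2:8]/[CH:10]=[CH:7]\2)O1`. What sits on the reacting atoms? C5 and C8, the two atoms that bond, are the methylene ends of the chain, and neither bears a substituent. A five-membered ring with two oxygen atoms is the one substituent of the chain. It hangs on C6, an inner carbon: C7 and C10 lie between C6 and C8, and C4, C11 and C2 lie between C6 and C5. What has to change? C5-C8 is the new bond. C2-C11, C4-C6 and C7-C10 each rises to a double bond, and C5-C2, C11-C4, C6-C7 and C10-C8 each drops to a single bond. The product carries an eight-membered carbon ring.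

As drawn, from left to right, this step is an 8 pi electrocyclic ring closure of an octatetraene.

The barrier is counted from the lowest conformer of the tetraene; the reactant end of the computed path is a coiled form of the chain that lies above that conformer, so a height counted from that end is smaller and is not the barrier of the reaction.

How high is the barrier, then? And which number do you quote, when one saddle point can carry several? For a start, fix the convention: unless something else is named, barriers are counted from the reactant at its lowest located minimum and given in electronic energy, in the gas phase, at ωB97M-V/def2-TZVP//B3LYP-D3(BJ)/def2-SVP. On that footing the calculation finds a barrier of 17.8 kcal/mol in electronic energy above the reactant at its lowest located minimum at ωB97M-V/def2-TZVP//B3LYP-D3(BJ)/def2-SVP in the gas phase.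

Now go through the kinds of energy. Bring in zero-point energy and you have a barrier of 18.6 kcal/mol in electronic energy with zero-point energy above the reactant at its lowest located minimum at ωB97M-V/def2-TZVP//B3LYP-D3(BJ)/def2-SVP in the gas phase. Pass to enthalpy and you read a barrier of 17.6 kcal/mol in enthalpy above the reactant at its lowest located minimum at ωB97M-V/def2-TZVP//B3LYP-D3(BJ)/def2-SVP in the gas phase. Free energy brings you to a barrier of 20.0 kcal/mol in free energy (harmonic, 1 atm) above the reactant at its lowest located minimum at ωB97M-V/def2-TZVP//B3LYP-D3(BJ)/def2-SVP in the gas phase. Treat the low modes after Grimme and you arrive at a barrier of 19.7 kcal/mol in free energy (low modes after Grimme, 1 atm) above the reactant at its lowest located minimum at ωB97M-V/def2-TZVP//B3LYP-D3(BJ)/def2-SVP in the gas phase.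

What about the standard state? The standard state is the reference concentration or pressure at which a species is taken to stand when its free energy is quoted, and for a dissolved species that reference is a fixed concentration. Switch the reference and the harmonic treatment gives a barrier of 20.0 kcal/mol in free energy (harmonic, 1 M) above the reactant at its lowest located minimum at ωB97M-V/def2-TZVP//B3LYP-D3(BJ)/def2-SVP in the gas phase. With the low modes after Grimme, you find a barrier of 19.7 kcal/mol in free energy (low modes after Grimme, 1 M) above the reactant at its lowest located minimum at ωB97M-V/def2-TZVP//B3LYP-D3(BJ)/def2-SVP in the gas phase.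

Now keep the geometries and change the level of theory. Here on the geometries optimised at B3LYP-D3(BJ)/def2-SVP, the saddle point's and those of the minima on both sides, the barrier in electronic energy above the reactant at its lowest located minimum in the gas phase comes to 11.9 kcal/mol at B3LYP-D3(BJ)/def2-SVP, 16.7 kcal/mol at M06-2X/def2-TZVP, 15.1 kcal/mol at ωB97X-D/def2-SVP, 16.9 kcal/mol at ωB97X-D/def2-TZVP and 17.8 kcal/mol at ωB97M-V/def2-TZVP. How does each level stand against the one that made the geometries? Take them in turn. Set against B3LYP-D3(BJ)/def2-SVP, M06-2X/def2-TZVP//B3LYP-D3(BJ)/def2-SVP raises the barrier, counted from the reactant at its lowest located minimum, by 4.8 kcal/mol; both barriers are in electronic energy in the gas phase. For the second comparison, set against B3LYP-D3(BJ)/def2-SVP, ωB97X-D/def2-SVP//B3LYP-D3(BJ)/def2-SVP raises the barrier, counted from the reactant at its lowest located minimum, by 3.2 kcal/mol; both barriers are in electronic energy in the gas phase. And for the third, set against B3LYP-D3(BJ)/def2-SVP, ωB97X-D/def2-TZVP//B3LYP-D3(BJ)/def2-SVP raises the barrier, counted from the reactant at its lowest located minimum, by 5.0 kcal/mol; both barriers are in electronic energy in the gas phase.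

Where does the step lead?

The step shows a -22.8 kcal/mol reaction energy in electronic energy between the minima at the two ends of the path at B3LYP-D3(BJ)/def2-SVP in the gas phase.

The step has a -25.2 kcal/mol reaction energy in electronic energy between the minima at the two ends of the path at ωB97M-V/def2-TZVP//B3LYP-D3(BJ)/def2-SVP in the gas phase.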